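`COc1ccc([C:2]2=[CH:3][CH:1]=[CH:7][C@@H:4]2[SiH3:6])cc1`

Two neighbouring ring carbons carry the substituents in this case. C4 bears the silyl group, through its silicon atom Si6, and one hydrogen, while C2, bonded directly to C4, bears a para-methoxyphenyl group. The reaction as drawn is `COc1ccc([C:2]2=[CH:3][CH:1]=[CH:7][C@@H:4]2[SiH3:6])cc1>>COc1ccc([C@@:2]2([SiH3:6])[CH:3]=[CH:1][CH:7]=[CH:4]2)cc1`. The step drawn here, read from left to right, is a [1,5]-sigmatropic shift of a silyl group around a cyclopentadiene ring.

The reactant, `COc1ccc([C:2]2=[CH:3][CH:1]=[CH:7][C@@H:4]2[SiH3:6])cc1`, is a cyclopentadiene whose five-membered carbon ring runs C2, C3, C1, C7, C4 and back to C2. Its two ring double bonds are C2-C3 and C1-C7. C4 is the one saturated ring carbon and a stereocentre as drawn, and C3, C1 and C7 each bear one hydrogen. Si6 carries three hydrogens besides its bond to C4. The methoxy group stands on the aryl ring, para to the aryl carbon bonded to C2.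

Six bonds change between the two structures. The Si6-C4 bond breaks and the Si6-C2 bond forms, which places the silyl group on the ring carbon next to its starting point. Four of the five ring bonds change in the same step: C2-C3 drops to a single bond, C1-C7 drops to a single bond, C3-C1 rises to a double bond and C4-C7 rises to a double bond. The fifth ring bond, the one joining the two silyl-bearing positions, is single on both sides as drawn. The aryl ring and the methoxy group stay as they are, and the hydrogen on C4 stays on C4.

The product, `COc1ccc([C:2]2([SiH3:6])[CH:3]=[CH:1][CH:7]=[CH:4]2)cc1`, has its new saturated ring carbon at C2, which now bears both the silyl group and the para-methoxyphenyl group, and its new ring double bonds are C3-C1 and C4-C7.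

Gas phase, electronic energies, barriers from the reactant at its lowest located minimum; the geometries come from B3LYP-D3(BJ)/def2-SVP. 17.1 kcal/mol at B3LYP-D3(BJ)/def2-SVP, 16.6 kcal/mol at B3LYP-D3(BJ)/def2-TZVP: this step's barrier moves by -0.5 kcal/mol between the two. The class's own record, 212 steps computed alike: a median move of -0.1 kcal/mol, eight of ten from -0.5 kcal/mol to +0.3 kcal/mol: this step lies at the lower edge of that span. The class's median move, -0.1 kcal/mol, is small: what counts on a next step of this class computed alike is the allowance: the barrier at B3LYP-D3(BJ)/def2-SVP with the median added came within 0.4 kcal/mol of the barrier at B3LYP-D3(BJ)/def2-TZVP in eight of ten or more of these steps. This step's own sum, 17.0 kcal/mol, misses its barrier at B3LYP-D3(BJ)/def2-TZVP by 0.4 kcal/mol: within the allowance.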